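Reading `C=C(/[C:3](O)=[C:6](\C)O)[NH:9]C` against `C=C1[C-:3](O)[C@:6](C)(O)[N@@H+:9]1C`, one new bond appears in the drawings: N9-C6 forms. The nitrogen N9 carries a methyl group and a hydrogen in the reactant, and C6 is one end of the double bond to C3. In the product N9 is bonded to C6 and a ring of four atoms is closed. C3-C6 drops to a single bond. The product is drawn with a positive formal charge on N9 and a negative one on C3. Which other reactions change the same bonds, and what do their numbers say before this one is looked at?

The class is defined by the bonds that form and change their bond order (N9-C6 forms, and C3-C6 changes its bond order), by one reactant molecule and by the RGD1 data set, computed anew at B3LYP-D3(BJ)/def2-SVP; nothing else is shared by rule. The numbers of the class are counted over 33 of the reactions of this class from the RGD1 data set that we have computed anew, drawn by lot, each with a path of our own that joins its two ends.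

The first thing to ask of such a collection is geometric. How close do N9 and C6 stand when the top of the path is reached? The collected saddle points show a median N9-C6 length of 1.84 Å at the transition states of the class. The spread around it is marked by a 10th-percentile N9-C6 length of 1.74 Å and a 90th-percentile N9-C6 length of 1.94 Å.

What does that give for the reaction at hand? Here the class card's estimate of 1.84 Å for N9-C6 at the transition state, made without this reaction, came out exactly right. The optimised saddle point of this reaction has an N9-C6 distance of 1.84 Å at the transition state, with the reacting atoms in a ring of four atoms. As for its place along the path, the saddle point is late.

With the geometry settled, the question turns to energy, and a convention is needed for it: barriers are counted from the minimum at the reactant end of the path; unless something else is named they are given in electronic energy, in the gas phase, at ωB97M-V/def2-TZVP//B3LYP-D3(BJ)/def2-SVP.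

How high is the climb among the reactions that were counted? They show a median barrier of the class of 62.9 kcal/mol in electronic energy above the minimum at the reactant end of the path. This median is not this reaction's barrier; it serves as the anchor. How do the two ends of the path compare in that collection? The same count yields a median reaction energy of the class of 52.7 kcal/mol in electronic energy.

What does the card then say for this reaction, and how good was it? In the comparison, the class card's estimate of 64.0 kcal/mol for the barrier in electronic energy above the minimum at the reactant end of the path at ωB97M-V/def2-TZVP//B3LYP-D3(BJ)/def2-SVP in the gas phase, made without this reaction, came out 8.7 kcal/mol too high.

How good is such an estimate when it is tried on the counted reactions themselves? The test returns a mean absolute error of 12.5 kcal/mol for the card's own estimate of the barrier in electronic energy (the median of the other members), each member left out in turn. How often does it land close? In that same test, for 9% of the members the left-out estimate lies within two kcal/mol of the calculated barrier.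

What remains is the case's own result, from the path that joins the open enediol with its amino group to the charged four-membered ring. For the ring closure the calculation finds a barrier of 55.3 kcal/mol in electronic energy above the minimum at the reactant end of the path at ωB97M-V/def2-TZVP//B3LYP-D3(BJ)/def2-SVP in the gas phase. And where does the ring product lie relative to the open chain? The two minima are separated by a reaction energy of 49.0 kcal/mol in electronic energy between the minima at the two ends of the path at ωB97M-V/def2-TZVP//B3LYP-D3(BJ)/def2-SVP in the gas phase.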